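`CC(=O)[N-:1]/[N+:7](C)=[N:3]/C.FC[C:5]#[CH:2]>>CC(=O)[N:1]1[N:7](C)[N:3](C)[C:5](CF)=[CH:2]1`

`C/[N:3]=[N+:7](\C)[N-:1]C1CC1.FC[C:5]#[CH:2]>>C[N:3]1[N:7](C)[N:1](C2CC2)[CH:2]=[C:5]1CF`

As drawn, from left to right, either reaction is a 1,3-dipolar cycloaddition of an azimine to an alkyne.

The alkyne is common to the acetyl member and the cyclopropyl member: a three-carbon chain whose terminal carbon C2 bears a hydrogen and is triple-bonded to C5, with a fluoromethyl group on C5. Also common is the azimine core, a chain of three nitrogens, N1, N7 and N3. N7 is the central atom, with a formal positive charge and a methyl group; N3 carries a methyl group and is double-bonded to N7; N1 carries a formal negative charge. Two new bonds form in each reaction, N3-C5 and N1-C2, and no bond is broken outright. N3-N7 drops to a single bond, and C5-C2 goes from a triple to a double bond. The one group that is changed stands on N1, directly on an atom that takes a new bond. The acetyl member has an acetyl group there, bound through its carbonyl carbon; the cyclopropyl member has a cyclopropyl group, bound through a carbon of its three-membered ring. Each product is a neutral ring of five atoms, three adjacent nitrogens and two carbons, that keeps the fluoromethyl group on C5 and the hydrogen on C2.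

Electronic energy and the level B3LYP-D3(BJ)/def2-SVP apply to every barrier here; each structure is the one optimised in the gas phase, with the solvent model added by a single-point calculation; two barriers that lie 1.0 kcal/mol or less apart count as too close to call; the two barriers have the same kind of zero: the separated molecules. In the gas phase one finds a barrier of 5.0 kcal/mol for the acetyl member and of 9.8 kcal/mol for the cyclopropyl member; between the two lies a gap of 4.8 kcal/mol, the acetyl member being the lower. For the acetyl member the barrier in a conductor-like polarizable continuum model of acetonitrile is 7.7 kcal/mol, for the cyclopropyl member it is 13.2 kcal/mol; between the two lies a gap of 5.5 kcal/mol, the acetyl member being the lower. Between the gas phase and the conductor-like model of acetonitrile the two barriers move by +2.7 kcal/mol (the acetyl member) and +3.4 kcal/mol (the cyclopropyl member); the gap between the two, counted as the cyclopropyl member's barrier less the acetyl member's, changes from +4.8 kcal/mol to +5.5 kcal/mol, by 0.7 kcal/mol. For the 354 pairs counted in this class, which 297 reactions make up, the same change of medium moves a barrier by 3.7 kcal/mol in the median and a pair's gap by 1.1 kcal/mol, sizes without sign; eight of ten gaps move by 2.1 kcal/mol or less; of the 213 pairs whose gap is called in the gas phase, the order in the conductor-like model of acetonitrile is the same in 173, the reverse in 2 and too close to call in 38; this pair is one of those counted. For a further pair of this class, the gap in the conductor-like model of acetonitrile is estimated as the gap in the gas phase, plus or minus 2.1 kcal/mol in eight cases of ten; against a gap's 1.1 kcal/mol, a barrier's own median move is 3.7 kcal/mol: twice as much or more; what is counted is what the change of medium does to a pair's gap, not the error of the continuum model. Worked on this pair: a move of 0.7 kcal/mol, within the allowance of 2.1 kcal/mol; the acetyl member has the lower barrier in the gas phase and in the conductor-like model of acetonitrile alike: the order holds.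

How often such an estimate holds was counted on some computed cases of the class; for further cases it may hold less often.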